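The step in question: `O=C1OC(c2ccc[c:7]([Br:1])c2)=NC(=S)[C@H]1C1N=NN=N1.[Cu:5]<-1([N:6]2CCCC2=[O:2])<-[NH:4](C)CC[NH:3]1C>>[Cu:5]<-1(<-[NH:3](C)CC[NH:4]1C)([N:6]1CCCC1=[O:2])([Br:1])[c:7]1cc(C2OC([C@H](C3N=NN=N3)C(N=2)=S)=O)ccc1`

As the drawing has it, Cu5-C7 and Cu5-Br1 form, and C7-Br1 breaks. C7 belongs to an aryl ring, and meta to C7 that ring carries a ring holding a lactone, an imine carbon and a thione, which in turn bears a tetrazole ring. In kind, the step is an oxidative addition of an aryl halide to a neutral copper complex. The ligands of Cu5 at the start include dimethylethylenediamine and a deprotonated pyrrolidinone. The source of the energies and coordinates is a neural network potential, OrbMol v2. All three points were computed with paired spins, as a singlet. An arrow in the drawing is a bond whose two electrons come from the ligand. H3 and H4 each sit on a nitrogen of the diamine, and O2 is the carbonyl oxygen of the amidate ring, whose nitrogen N6 holds Cu5. The two drawn molecules make up one complex at the start. At the start the aryl halide lies beside the complex and is not bound to Cu5, so the barrier holds its whole approach. The end form has the diamine, N6, C7 and Br1 all on Cu5.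

The forecaster saw the drawing, the kind of step, the method and a note on the starting form, but no number. The forecaster took Cu5 for an electron-rich, low-valent copper, with the amidate nitrogen N6 as the main push that lifted the filled metal orbitals and let the metal donate into the antibonding orbital of C7-Br1, while the diamine added little donation yet bent the geometry through its chelate bite. It judged that the electron-poor heterocycle on the aryl ring promised some help, but that its meta place and a bromide in place of an iodide kept the bond hard to break. It reasoned that the end form, a crowded high-valent copper, lay intrinsically uphill for a late first-row metal that resists giving up its filled shell. Contacts from the nitrogen-hydrogen bonds of the diamine to polar groups of the substrate seemed to stabilise the start, and they would have to break in part, which pushed the barrier up, with no surrounding medium in the gas phase to help the charge shift. The forecaster expected a late saddle point from an uphill step, with Cu5-C7 nearly formed and C7-Br1 well stretched in a triangle with the metal.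

OrbMol v2 aims to copy ωB97M-V/def2-TZVPD, and a small network trained at that level on similar steps corrected its electronic energies. Zero-point energy is left out of the electronic energies. What is the barrier? Gas-phase electronic energy is meant, measured from the starting minimum, unless said otherwise. The answer is a barrier of 24.8 kcal/mol in electronic energy. The barrier starts from a single conformer and arrangement of the partners, and a lower one is not ruled out. The guess for the barrier in electronic energy, 30.0 kcal/mol, came out 5.2 kcal/mol too high. The saddle point carries a barrier that comes to 23.4 kcal/mol in free energy (298 K, one atmosphere, Grimme's treatment of low modes). The thermal terms were taken from the potential without the correction. The second minimum sits 18.4 kcal/mol above the first in electronic energy. The guess for the end minus the start in electronic energy, 12.0 kcal/mol, was 6.4 kcal/mol too low. In free energy at 298 K, the end minus the start is 16.7 kcal/mol.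

How far has the breaking bond gone at the transition state? C7-Br1 measures 2.42 Å in the transition structure, against 1.90 Å at the start and 3.03 Å at the end. The guess of 2.15 Å for C7-Br1 at the saddle ended up 0.27 Å too short. Cu5-C7 moves from 1.96 Å in the transition state to 1.90 Å at the end. The guess of 1.96 Å for Cu5-C7 at the saddle point met the computed value. Cu5-Br1 runs from 2.30 Å at the saddle point to 2.34 Å at the end. Cu5-N6 is 1.99 Å in the transition state and 1.90 Å at the end. At the transition state the angle C7-Cu5-Br1 is 69°, at the end 90°. The angle N6-Cu5-C7 is 90° in the transition state and 83° at the end. Two contacts to the carbonyl oxygen O2 remain to follow, from H4 and from H3. H4···O2 moves from 2.1 Å at the start to 2.0 Å in the transition structure and to 2.5 Å at the end. The contact H3···O2 comes to 4.2 Å in the transition structure, against 5.0 Å at the start and 2.1 Å at the end. The other steps of the cycle were left out. At the end of this step one nitrogen of the chelating ligand is held only loosely by copper.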